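Which groups sit on the reacting atoms of `[N-:5]=[N+:1]=[O:7].C[C:3](C)=[CH:9]C1CCCC1>>C[C:3]1(C)[O:7][N:1]=[N:5][C@H:9]1C1CCCC1`? In the alkene, C3 bears two methyl groups and C9 bears one hydrogen and a cyclopentyl ring. In the other reactant, N1 stands between O7 and N5; N1 carries a formal positive charge, N5 carries a formal negative one, and O7 is bonded to N1 alone.

The step drawn here, read from left to right, is a 1,3-dipolar cycloaddition of nitrous oxide to an alkene.

What is new on the product side? Two bonds form, O7-C3 and N5-C9. Each joins an atom of the three-atom reactant to an atom of the alkene.

Which bonds are gone? No pair of labelled atoms bonded in the reactants stands unbonded in the product. C3-C9, double in the alkene, drops to a single bond. O7-N1, double in its reactant, drops to a single bond.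

What does the product look like? The two reactants have become one molecule with a ring of five atoms, running C3, O7, N1, N5, C9 and back to C3. It carries no formal charges. C9 is the one stereocentre drawn.

Reaction energies are differences between the separate, relaxed molecules of the two sides; one set of geometries, optimised at B3LYP-D3(BJ)/def2-SVP, serves both levels; the energies are electronic, in the gas phase. At B3LYP-D3(BJ)/def2-SVP this step's reaction energy is -10.8 kcal/mol; at B3LYP-D3(BJ)/def2-TZVP it is -5.8 kcal/mol, a shift of +5.0 kcal/mol. In this class, with 284 steps counted, the median shift is +4.0 kcal/mol and eight of ten fall between +3.4 kcal/mol and +4.7 kcal/mol; this step is among those counted and lies over that span. Given a further step of the class, add 4.0 kcal/mol to the value at B3LYP-D3(BJ)/def2-SVP, and the result estimates that step's reaction energy at B3LYP-D3(BJ)/def2-TZVP, allowing 0.7 kcal/mol (how far that span reaches from its median); such a margin covers the move from one level to the other and says nothing of the error left at the second. On this step: -10.8 kcal/mol plus 4.0 kcal/mol gives -6.8 kcal/mol; the value computed at B3LYP-D3(BJ)/def2-TZVP is -5.8 kcal/mol, 1.0 kcal/mol away, outside the margin; if the 4.0 kcal/mol is left out, the gap comes to 5.0 kcal/mol. On the same geometries the more reliable ωB97M-V/def2-TZVP gives this step a reaction energy of -16.0 kcal/mol.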